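What does the saddle point look like when a boron-chlorine bond opens across a carbon-carbon triple bond? Start with the step as drawn: `Fc1ccccc1C[C:6]#[CH:7].C[B:1](Cl)[Cl:4]>>C[B:1](Cl)/[CH:7]=[C:6](/Cc1ccccc1F)[Cl:4]`.

The step drawn here, read from left to right, is a haloboration of an alkyne, boron and the halogen adding to one side over four centres.

Partner A is `[CH:7]#[C:6]Cc1ccccc1F`, which bears C6 and C7, and partner B is `C[B:1](Cl)[Cl:4]`, which bears B1 and Cl4.

Now read the structures. In partner A, C7 is the terminal alkyne carbon and carries one hydrogen. C6 carries a methylene group, and that methylene links to a benzene ring with a fluorine on the neighbouring ring carbon. In partner B, boron is bonded to a methyl group and two chlorines. Two bonds form, C7-B1 and C6-Cl4, and one breaks, B1-Cl4. The link between C7 and C6 is triple on the left and double on the right. So boron ends on the terminal carbon, and Cl4 ends on the carbon that bears the methylene group.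

Which partner gives electrons? You have two routes to compare, from partner A into partner B or the reverse. In the calculation, the gap from the HOMO of partner A to the LUMO of partner B at B3LYP-D3(BJ)/def2-SVP, 5.7 eV, is smaller than the gap from the HOMO of partner B to the LUMO of partner A at B3LYP-D3(BJ)/def2-SVP, 7.8 eV. Before we follow the charge, a word on terms: the charges are IAO charges and the bond orders are of Wiberg's kind, in the IAO basis, at B3LYP-D3(BJ)/def2-SVP. At the saddle point, partner A has given up 0.36 e of charge at the transition state.

Which atoms carry the change? Look at the migrating chlorine: the calculation has a charge of -0.08 e on Cl4 at the reactant end of the path and a charge of -0.23 e on Cl4 at the transition state. On the alkyne side, you find a charge of -0.01 e on C6 at the reactant end of the path and a charge of 0.22 e on C6 at the transition state.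

Now the geometry. The optimised saddle point has C7-B1 at 1.68 Å and C6-Cl4 at 2.49 Å and B1-Cl4 at 1.98 Å. For comparison, the finished bonds stand as C7-B1 at 1.55 Å at the product end of the path and C6-Cl4 at 1.76 Å. The bond that has to break begins as B1-Cl4 at 1.77 Å at the reactant end of the path.

Which of the new bonds has come further? At the transition state, C6-Cl4 is less advanced than C7-B1, and the bond order of C6-Cl4 at the transition state, 0.22, is smaller than that of C7-B1, 0.70. In terms of progress, C7-B1 stands at 65% of its change in bond order at the transition state, and C6-Cl4 stands at 21% of its change in bond order. And the breaking bond? C7-B1 is further along than B1-Cl4 at the transition state, and B1-Cl4 stands at 37% of its change in bond order at the transition state.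

Where does the saddle point lie between the two ends? On average the three forming and breaking bonds stand at 41% of their change in bond order, and this is a central transition state.

How high is the climb? One convention first: unless something else is named, an energy here is an electronic energy at ωB97M-V/def2-TZVP on geometries from B3LYP-D3(BJ)/def2-SVP in the gas phase and a barrier is counted from the complex of the two partners. The calculation arrives at an 18.4 kcal/mol barrier in electronic energy above the complex of the two partners at ωB97M-V/def2-TZVP//B3LYP-D3(BJ)/def2-SVP in the gas phase.

And where does the step end? Its last figure is a reaction energy of -13.0 kcal/mol in electronic energy between the minima at the two ends of the path at ωB97M-V/def2-TZVP//B3LYP-D3(BJ)/def2-SVP in the gas phase.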